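What is the barrier of the step `FC(F)[CH2:8][OH:5].N#Cc1cccc([N:2]=[CH2:3])c1>>FC(F)[CH:8]=[O:5].N#Cc1cccc([NH:2][CH3:3])c1` at each of several levels of theory, and how far does each value lie from the value at the level of the geometry?

Two bonds must form, H8-C3 and H5-N2, and two must break, H8-C8 and O5-H5. In the drawn structures, C8 carries the difluoromethyl group, O5 and H8, while C3 is the methylene end of the imine and N2 bears the benzene ring with its cyano group. H5 passes from O5 to N2 and H8 passes from C8 to C3. C8-O5 rises to a double bond and C3-N2 drops to a single bond, so the alcohol ends as an aldehyde and the imine as an amine.

As drawn, from left to right, this step is an uncatalysed transfer of two hydrogens from an alcohol to an imine.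

The saddle point of this step and the minima on both sides were optimised at B3LYP-D3(BJ)/def2-SVP, and every other level is a single point on those geometries. Two questions are open. What barrier does each level give on these structures? By how much does each differ from the barrier at the geometry's own level?

The setting, unless another is named: electronic energy, B3LYP-D3(BJ)/def2-SVP, the gas phase, with a barrier measured from the separated molecules. For the saddle point in this setting, the calculation finds a barrier of 16.1 kcal/mol at B3LYP-D3(BJ)/def2-SVP in the gas phase, in electronic energy, above the separated molecules.

The next level to ask about has the same basis set and lacks the dispersion term. It gives a barrier of 22.3 kcal/mol at B3LYP/def2-SVP//B3LYP-D3(BJ)/def2-SVP in the gas phase, in electronic energy, above the separated molecules. What comes out with other basis sets? One of them brings a barrier of 18.6 kcal/mol at B3LYP-D3(BJ)/6-31G(d)//B3LYP-D3(BJ)/def2-SVP in the gas phase, in electronic energy, above the separated molecules. The next brings a barrier of 22.9 kcal/mol at B3LYP-D3(BJ)/def2-TZVP//B3LYP-D3(BJ)/def2-SVP in the gas phase, in electronic energy, above the separated molecules. Two other functionals remain. The first of them stands at a barrier of 28.4 kcal/mol at ωB97M-V/def2-TZVP//B3LYP-D3(BJ)/def2-SVP in the gas phase, in electronic energy, above the separated molecules. With the second comes a barrier of 26.6 kcal/mol at ωB97X-D/def2-TZVP//B3LYP-D3(BJ)/def2-SVP in the gas phase, in electronic energy, above the separated molecules.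

Now the reaction energies, level by level in the same order. The series opens with a reaction energy of -6.6 kcal/mol at B3LYP-D3(BJ)/def2-SVP in the gas phase, in electronic energy, between the separate, relaxed molecules of the two sides. Next stands a reaction energy of -6.4 kcal/mol at B3LYP/def2-SVP//B3LYP-D3(BJ)/def2-SVP in the gas phase, in electronic energy, between the separate, relaxed molecules of the two sides. For the two other basis sets, the calculation has a reaction energy of -5.6 kcal/mol at B3LYP-D3(BJ)/6-31G(d)//B3LYP-D3(BJ)/def2-SVP in the gas phase, in electronic energy, between the separate, relaxed molecules of the two sides and a reaction energy of -4.5 kcal/mol at B3LYP-D3(BJ)/def2-TZVP//B3LYP-D3(BJ)/def2-SVP in the gas phase, in electronic energy, between the separate, relaxed molecules of the two sides. For the two other functionals, there are a reaction energy of -3.9 kcal/mol at ωB97M-V/def2-TZVP//B3LYP-D3(BJ)/def2-SVP in the gas phase, in electronic energy, between the separate, relaxed molecules of the two sides and a reaction energy of -5.7 kcal/mol at ωB97X-D/def2-TZVP//B3LYP-D3(BJ)/def2-SVP in the gas phase, in electronic energy, between the separate, relaxed molecules of the two sides.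

That leaves the second question, taken in the same order of levels and for the barrier alone. With the dispersion term as the one difference between the two levels, going from B3LYP-D3(BJ)/def2-SVP to B3LYP/def2-SVP//B3LYP-D3(BJ)/def2-SVP, in electronic energy in the gas phase, raises the barrier, counted from the separated molecules, by 6.2 kcal/mol. On the side of the basis sets, going from B3LYP-D3(BJ)/def2-SVP to B3LYP-D3(BJ)/6-31G(d)//B3LYP-D3(BJ)/def2-SVP, in electronic energy in the gas phase, raises the barrier, counted from the separated molecules, by 2.5 kcal/mol. Then, with the next basis set, going from B3LYP-D3(BJ)/def2-SVP to B3LYP-D3(BJ)/def2-TZVP//B3LYP-D3(BJ)/def2-SVP, in electronic energy in the gas phase, raises the barrier, counted from the separated molecules, by 6.8 kcal/mol. Among the other functionals, going from B3LYP-D3(BJ)/def2-SVP to ωB97M-V/def2-TZVP//B3LYP-D3(BJ)/def2-SVP, in electronic energy in the gas phase, raises the barrier, counted from the separated molecules, by 12.3 kcal/mol. And for the remaining level, going from B3LYP-D3(BJ)/def2-SVP to ωB97X-D/def2-TZVP//B3LYP-D3(BJ)/def2-SVP, in electronic energy in the gas phase, raises the barrier, counted from the separated molecules, by 10.5 kcal/mol.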